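Question: what is the barrier of the ring closure that turns `[CH2:9]=[CH:7]C(=[OH+])/[CH:6]=[CH:2]/C(C)(C)C` into `CC(C)(C)[C@@H]1C=C(O)[CH+]C1`, and which numbers can that one saddle point carry?

C2 carries a tert-butyl group and one hydrogen, and it is doubly bonded to C6. C6 is attached to the central carbon, whose oxygen is protonated and holds the formal positive charge as drawn. The other neighbour of that central carbon is C7, which is doubly bonded to C9, a methylene end. The new bond C2-C9 forms between the two ends of this chain. C9-C7 drops to a single bond, and C6-C2 drops to a single bond in the same step. The product holds a five-membered ring. In that ring the formal positive charge stands on C7, while the central carbon bears a hydroxyl group and a double bond to C6.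

How high is the saddle point of this closure? What happens to the figure when the kind of energy changes, and what happens when the level of theory changes?

Barriers are counted from the reactant at its lowest located minimum; unless something else is named they are given in electronic energy, in the gas phase, at ωB97M-V/def2-TZVP//B3LYP-D3(BJ)/def2-SVP. For this closure the calculation gives a barrier in electronic energy above the reactant at its lowest located minimum at ωB97M-V/def2-TZVP//B3LYP-D3(BJ)/def2-SVP in the gas phase that comes to 20.6 kcal/mol. With the vibrations brought in, the next entry is a barrier in electronic energy with zero-point energy above the reactant at its lowest located minimum at ωB97M-V/def2-TZVP//B3LYP-D3(BJ)/def2-SVP in the gas phase that comes to 19.6 kcal/mol. Enthalpy comes next, with a barrier in enthalpy above the reactant at its lowest located minimum at ωB97M-V/def2-TZVP//B3LYP-D3(BJ)/def2-SVP in the gas phase that comes to 18.9 kcal/mol. For comparison, going from electronic energy to enthalpy at B3LYP-D3(BJ)/def2-SVP in the gas phase lowers the barrier, counted from the reactant at its lowest located minimum, by 1.7 kcal/mol.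

The step to free energy brings a barrier in free energy (harmonic, 1 atm) above the reactant at its lowest located minimum at ωB97M-V/def2-TZVP//B3LYP-D3(BJ)/def2-SVP in the gas phase that comes to 21.0 kcal/mol. Going from electronic energy to free energy (harmonic, 1 atm) at B3LYP-D3(BJ)/def2-SVP in the gas phase moves the barrier, counted from the reactant at its lowest located minimum, by 0.4 kcal/mol, which counts as about the same. With the standard state changed, the free energy stands at a barrier in free energy (harmonic, 1 M) above the reactant at its lowest located minimum at ωB97M-V/def2-TZVP//B3LYP-D3(BJ)/def2-SVP in the gas phase that comes to 21.0 kcal/mol.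

The treatment of low modes after Grimme places the entropy of each vibration between that of a harmonic oscillator and that of a free rotor, the closer to the rotor the softer the vibration, and it keeps zero-point energy and enthalpy harmonic. With this treatment the calculation has a barrier in free energy (low modes after Grimme, 1 atm) above the reactant at its lowest located minimum at ωB97M-V/def2-TZVP//B3LYP-D3(BJ)/def2-SVP in the gas phase that comes to 20.6 kcal/mol. At the other standard state it has a barrier in free energy (low modes after Grimme, 1 M) above the reactant at its lowest located minimum at ωB97M-V/def2-TZVP//B3LYP-D3(BJ)/def2-SVP in the gas phase that comes to 20.6 kcal/mol.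

Now the level of theory, with the energy back to the bare electronic kind. The barrier in electronic energy above the reactant at its lowest located minimum in the gas phase, always with the saddle point and the minima on both sides as optimised at B3LYP-D3(BJ)/def2-SVP, comes to 22.9 kcal/mol at B3LYP-D3(BJ)/def2-SVP, 21.0 kcal/mol at M06-2X/6-31G(d), 19.1 kcal/mol at PBE0-D3(BJ)/def2-TZVP, 21.2 kcal/mol at ωB97X-D/def2-SVP and 20.6 kcal/mol at ωB97M-V/def2-TZVP. Each of these levels can also be set beside the level of the geometry. In the first comparison, set against B3LYP-D3(BJ)/def2-SVP, M06-2X/6-31G(d)//B3LYP-D3(BJ)/def2-SVP lowers the barrier, counted from the reactant at its lowest located minimum, by 1.9 kcal/mol, both in electronic energy in the gas phase. In the second, set against B3LYP-D3(BJ)/def2-SVP, ωB97X-D/def2-SVP//B3LYP-D3(BJ)/def2-SVP lowers the barrier, counted from the reactant at its lowest located minimum, by 1.7 kcal/mol, both in electronic energy in the gas phase. In the third, set against B3LYP-D3(BJ)/def2-SVP, PBE0-D3(BJ)/def2-TZVP//B3LYP-D3(BJ)/def2-SVP lowers the barrier, counted from the reactant at its lowest located minimum, by 3.8 kcal/mol, both in electronic energy in the gas phase.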